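Which atom would bond to which? The forecaster thought of that on seeing the two structures. The step as drawn runs `COC(=O)[N-:7][N+:9](C)=[CH2:1].C[C:8](C=O)=[CH2:3]>>COC(=O)[N:7]1[N:9](C)[CH2:1][C@:8](C)(C=O)[CH2:3]1`. As drawn, from left to right, this step is a 1,3-dipolar cycloaddition of an azomethine imine to an alkene. Partner A is `[CH2:1]=[N+:9](C)[N-:7]C(=O)OC`, which bears C1, N7 and N9, and partner B is `[CH2:3]=[C:8](C)C=O`, which bears C3 and C8.

What do the drawings settle? Two bonds form, C1-C8 and N7-C3. The drawn product holds a five-membered ring. N7 carries the ester group and N9 the methyl group. C8 carries a methyl group and the formyl group, and C3 is a bare methylene end.

Which ends should pair, and how tight should each contact be? The forecaster reasoned that N7 would be the most nucleophilic atom of partner A. It reasoned that C3 would be the most electrophilic and the least hindered carbon of partner B. That pairing should make N7-C3 a tight contact at the transition state. The forecaster argued that C1-C8 would stay long because C8 would become a quaternary centre and would be the less inviting carbon.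

What should the climb cost? The forecaster reasoned that a reactive dipole and an activated alkene would ease the climb. It expected the growing quaternary centre at C8 to add to the cost.

And what should the transition state look like? The forecaster pictured a ring not yet puckered into its final envelope. The forecaster concluded from the two lengths that the transition state would be central.

How long are the forming contacts at the saddle point? The optimised structure has N7-C3 at 2.06 Å at the transition state. The forecast of 2.05 Å for N7-C3 is 0.01 Å shorter than the calculated value and counts as a hit. The other contact comes out in the same structure with C1-C8 at 2.40 Å. The forecast of 2.35 Å for C1-C8 is 0.05 Å shorter than the calculated value and counts as a hit. The path ends in the ring, with N7-C3 at 1.46 Å at the product end of the path and C1-C8 at 1.57 Å.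

How high is the climb? Here the level is ωB97M-V/def2-TZVP//B3LYP-D3(BJ)/def2-SVP in the gas phase, energies are told in electronic energy and a barrier is measured from the complex of the two partners, save where something else is named. The transition state computed for this step is the exo one. The path has a single stage. The calculation gives a barrier that comes to 9.6 kcal/mol in electronic energy above the complex of the two partners at ωB97M-V/def2-TZVP//B3LYP-D3(BJ)/def2-SVP in the gas phase. The blind forecast of 15.0 kcal/mol for the barrier in electronic energy above the complex of the two partners at ωB97M-V/def2-TZVP//B3LYP-D3(BJ)/def2-SVP in the gas phase lies 5.4 kcal/mol over the calculated value.

What does the saddle point cost the two partners in shape? The electronic distortion energy of partner A at B3LYP-D3(BJ)/def2-SVP in the gas phase, 8.3 kcal/mol, and that of partner B, 7.7 kcal/mol, are about the same. The same structure carries an electronic interaction energy of -17.6 kcal/mol between the two distorted partners at the transition state at B3LYP-D3(BJ)/def2-SVP in the gas phase. The step closes with a reaction energy of -39.3 kcal/mol in electronic energy between the minima at the two ends of the path at ωB97M-V/def2-TZVP//B3LYP-D3(BJ)/def2-SVP in the gas phase.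

Which frontier orbitals face each other across the two partners? The gap from the HOMO of partner A to the LUMO of partner B at B3LYP-D3(BJ)/def2-SVP, 4.3 eV, is smaller than the gap from the HOMO of partner B to the LUMO of partner A at B3LYP-D3(BJ)/def2-SVP, 5.5 eV.

How far have the bonds come by the transition state? Charges are IAO charges and bond orders are Wiberg bond orders in the IAO basis, at B3LYP-D3(BJ)/def2-SVP. Charge moves across as well: partner A has given up 0.12 e of charge at the transition state, and partner B has taken up 0.12 e of charge at the transition state. Within the partners stand a C1-N9 bond order of 1.45 at the transition state and a C8-C3 bond order of 1.43. N7-C3 stands at 38% of its change in bond order, and C1-C8 stands at 26% of its change in bond order. On average the two forming bonds stand at 32% of their change in bond order. The blind forecast that the transition state would be central does not hold: the transition state is early.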